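`Brc1ccc(-[n:9]2[n:5][n:4][c:8](-c3ccccc3)[n:7]2)cc1`

The five-membered ring of the reactant holds four nitrogen atoms and one carbon atom. A para-bromophenyl group sits on N9 and a phenyl group on C8; N9 is bonded to N5 and N7, and C8 is bonded to N4 and N7. The reaction as drawn is `Brc1ccc(-[n:9]2[n:5][n:4][c:8](-c3ccccc3)[n:7]2)cc1>>Brc1ccc([N-:9][N+:7]#[C:8]c2ccccc2)cc1.[N:5]#[N:4]`. The step drawn here, read from left to right, is a loss of dinitrogen from a 2,5-disubstituted tetrazole to a nitrile imine. C8-N4 and N9-N5 break, N5 and N4 leave as dinitrogen, and N9, N7 and C8 remain as a chain with an aryl group at each end, a formal negative charge on N9 and a formal positive charge on N7.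

From these structures the forecaster reasoned that the ring would give up stabilisation on opening. The nitrile imine should also have to bend toward linearity while the two ring bonds stretch. The forecaster expected the phenyl group to help by conjugating with the developing triple bond. The para-bromophenyl group was expected to help by stabilising the negative charge building on N9. Both groups were expected to lower the barrier, but the forecaster thought that the transition state would still keep ring character. The forecaster reasoned that the new nitrogen-nitrogen triple bond and the conjugated nitrile imine should offset the lost ring stabilisation and the two broken ring bonds. Nitrile imines were thought to be high-energy dipoles, and the aryl groups on both ends were expected to stabilise this one. The forecaster concluded that the step should run slightly downhill.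

For the energies that now come, unless something else is named, an energy here is an electronic energy at ωB97M-V/def2-TZVP on geometries from B3LYP-D3(BJ)/def2-SVP in the gas phase, and a barrier is counted from the reactant at its lowest located minimum. The saddle point carries a barrier of 46.4 kcal/mol in electronic energy above the reactant at its lowest located minimum at ωB97M-V/def2-TZVP//B3LYP-D3(BJ)/def2-SVP in the gas phase. For its height, the blind forecast of 38.0 kcal/mol for the barrier in electronic energy above the reactant at its lowest located minimum at ωB97M-V/def2-TZVP//B3LYP-D3(BJ)/def2-SVP in the gas phase came out 8.4 kcal/mol too low. The first correction brings a barrier of 42.8 kcal/mol in electronic energy with zero-point energy above the reactant at its lowest located minimum at ωB97M-V/def2-TZVP//B3LYP-D3(BJ)/def2-SVP in the gas phase. The enthalpy of activation is the enthalpy difference between the saddle point and the reactant, the heat taken up at constant pressure to bring a mole of reactant to the top of the path. Its value is a barrier of 43.5 kcal/mol in enthalpy above the reactant at its lowest located minimum at ωB97M-V/def2-TZVP//B3LYP-D3(BJ)/def2-SVP in the gas phase. Next comes a barrier of 41.6 kcal/mol in free energy (harmonic, 1 atm) above the reactant at its lowest located minimum at ωB97M-V/def2-TZVP//B3LYP-D3(BJ)/def2-SVP in the gas phase. A different treatment of the low modes yields a barrier of 42.0 kcal/mol in free energy (low modes after Grimme, 1 atm) above the reactant at its lowest located minimum at ωB97M-V/def2-TZVP//B3LYP-D3(BJ)/def2-SVP in the gas phase. The standard state is the remaining variable, and a change to it yields a barrier of 41.6 kcal/mol in free energy (harmonic, 1 M) above the reactant at its lowest located minimum at ωB97M-V/def2-TZVP//B3LYP-D3(BJ)/def2-SVP in the gas phase. With the second treatment of the low modes, it yields a barrier of 42.0 kcal/mol in free energy (low modes after Grimme, 1 M) above the reactant at its lowest located minimum at ωB97M-V/def2-TZVP//B3LYP-D3(BJ)/def2-SVP in the gas phase.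

The count has a second possible start, the minimum at which the path itself begins. From there the calculation arrives at a barrier of 46.4 kcal/mol in electronic energy above the minimum at the reactant end of the path at ωB97M-V/def2-TZVP//B3LYP-D3(BJ)/def2-SVP in the gas phase.

The path ends at a 20.0 kcal/mol reaction energy in electronic energy between the minima at the two ends of the path at ωB97M-V/def2-TZVP//B3LYP-D3(BJ)/def2-SVP in the gas phase. The geometry level has a 17.5 kcal/mol reaction energy in electronic energy between the minima at the two ends of the path at B3LYP-D3(BJ)/def2-SVP in the gas phase. The separated products show a 22.0 kcal/mol reaction energy in electronic energy between the separate, relaxed molecules of the two sides at ωB97M-V/def2-TZVP//B3LYP-D3(BJ)/def2-SVP in the gas phase. The blind forecast of -3.0 kcal/mol for the reaction energy in electronic energy between the separate, relaxed molecules of the two sides at ωB97M-V/def2-TZVP//B3LYP-D3(BJ)/def2-SVP in the gas phase came out 25.0 kcal/mol too low.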